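`[CH:7]#[N+:5][NH-:4].Fc1ccccc1[C:9]#[CH:2]>>Fc1ccccc1-[c:9]1[cH:7][n:5][nH:4][cH:2]1`

`[CH:7]#[N+:5][NH-:4].Fc1c(F)c(F)c([C:9]#[CH:2])c(F)c1F>>Fc1c(F)c(F)c(-[c:9]2[cH:7][n:5][nH:4][cH:2]2)c(F)c1F`

Read from left to right, both reactions drawn here are of one class: each is a 1,3-dipolar cycloaddition of a nitrile imine to an alkyne.

What stays the same in both reactions is the nitrile imine, a chain of three heavy atoms, C7, N5 and N4. C7 carries one hydrogen and is drawn with a triple bond to N5. N5 bears a positive formal charge and a single bond to N4, and N4 bears a negative formal charge and one hydrogen. Also common to both is the terminal alkyne unit, the triple bond C9-C2, in which C2 carries one hydrogen and C9 carries an aryl group. In each reaction two bonds form, C7-C9 and N4-C2, and no bond breaks as drawn. C7-N5 and C9-C2, drawn triple in the reactants, remain as bonds of the new ring. That ring has five atoms, in the sequence C9, C7, N5, N4, C2, and each product is a pyrazole with its hydrogen on N4.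

The one change is the aryl group on C9, an atom of the new bond C7-C9. In the 2-fluorophenyl member, this group is a benzene ring with one fluorine, on a ring carbon next to the carbon bonded to C9, and the four remaining ring positions carry hydrogen. In the pentafluorophenyl member, all five of those ring positions carry fluorine. In both members the ring carbon bonded to C9 carries no fluorine. Each aryl group stays on C9 in the product, the ring atom flanked by C7 and C2.

A gap is called only where it is larger than 1.0 kcal/mol; both kinds of energy are computed on one set of geometries, optimised at B3LYP-D3(BJ)/def2-SVP, with the harmonic frequencies from there; either member's barrier starts from the separated molecules; the level and the medium stay the same throughout: B3LYP-D3(BJ)/def2-SVP, in the gas phase; a free energy here means 298.15 K and an ideal gas at 1 atm for every molecule; the free energy, unlike the electronic energy, counts that two separate molecules give up free motion to reach one saddle point.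

In electronic energy the calculation gives 6.8 kcal/mol for the 2-fluorophenyl member and 5.2 kcal/mol for the pentafluorophenyl member; the pentafluorophenyl member's is the lower by 1.6 kcal/mol.

The 2-fluorophenyl member comes to a barrier of 19.0 kcal/mol in free energy, the pentafluorophenyl member to one of 17.3 kcal/mol; the gap is 1.7 kcal/mol, and the lower barrier is the pentafluorophenyl member's.

Going from electronic energy to free energy, the barrier of the 2-fluorophenyl member moves by +12.2 kcal/mol, that of the pentafluorophenyl member by +12.1 kcal/mol: the gap (the pentafluorophenyl member's barrier less the 2-fluorophenyl member's) goes from -1.6 kcal/mol to -1.7 kcal/mol and so moves by 0.1 kcal/mol.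

Over 107 counted pairs, made of 111 reactions of this class, a gap moves by 0.4 kcal/mol in the median where a barrier moves by 12.0 kcal/mol (sizes alone), and by 0.8 kcal/mol or less in eight pairs of ten; of the 50 pairs with a called gap in electronic energy the order is the same in free energy for 39, the other way round for none and too close to call for 11; this pair is among those counted.

Should a further pair of this class come up, the estimate of the gap in free energy is the gap in electronic energy, to within 0.8 kcal/mol in eight cases of ten; a barrier by itself moves by 12.0 kcal/mol in the median, at least twice as far as a gap (0.4 kcal/mol); none of these numbers says how accurate the harmonic treatment is.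

The gap of this pair moves by 0.1 kcal/mol, which lies within the 0.8 kcal/mol that covers eight cases of ten; the order of the two holds, with the pentafluorophenyl member the lower in electronic energy as in free energy.

How often such an estimate holds was counted on some computed cases of the class; for further cases it may hold less often.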